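You asked: when the azide and the alkyne here meet, which way round does the ring close, and how high is the barrier each way?

Let us begin with what the drawings tell us. The azide is `C[N:4]=[N+:2]=[N-:6]`. N4 carries the methyl group, N2 stands in the middle, and N6 is the bare terminal nitrogen. The alkyne is `CC(C)OC[C:9]#[CH:3]`. C9 carries a methylene group bonded to the ether oxygen, that oxygen bears an isopropyl group, and C3 bears a hydrogen. N4 and N6 are the two azide ends that can bond, and C9 and C3 are the two ends of the triple bond, so there are two ways to pair them.

One way is the substituted carbon at terminal nitrogen path, which forms N4-C3 and N6-C9: `C[N:4]=[N+:2]=[N-:6].CC(C)OC[C:9]#[CH:3]>>CC(C)OC[c:9]1[n:6][n:2][n:4](C)[cH:3]1`. In its product, N4 and its methyl group sit next to C3. The other way is the substituted carbon at substituted nitrogen path, which forms N4-C9 and N6-C3: `C[N:4]=[N+:2]=[N-:6].CC(C)OC[C:9]#[CH:3]>>CC(C)OC[c:9]1[n:4](C)[n:2][n:6][cH:3]1`. In its product, the methyl group and the ether side chain stand on neighbouring ring atoms.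

Now, what might one guess from the structures? The forecaster reasoned that joining C9 to N4 would bring the ether-bearing carbon up to the nitrogen with the methyl group. It reasoned that the other pairing would send the larger substituent to the bare N6 and keep the methyl group beside the bare C3. The forecaster argued that the ether oxygen would withdraw electrons inductively and leave C3 as the more electrophilic carbon. It mistook N6 for the more nucleophilic end of the azide, which is in fact the substituted nitrogen, N4. The forecaster thought that pairing N4 with C3 and N6 with C9 would give the better alignment of donor and acceptor. The forecaster judged that the ether group would be a weak perturbation and that an alkyl azide would not be very selective. The forecaster expected that the substituted carbon at terminal nitrogen path would have the lower barrier. It also guessed a size for the gap.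

The level is ωB97M-V/def2-TZVP//B3LYP-D3(BJ)/def2-SVP in the gas phase, the energies are given in electronic energy and a barrier is counted from the separated molecules, unless something else is named. The blind forecast that the substituted carbon at terminal nitrogen path would have the lower barrier does not hold: the barrier in electronic energy above the separated molecules at ωB97M-V/def2-TZVP//B3LYP-D3(BJ)/def2-SVP in the gas phase on the substituted carbon at terminal nitrogen path, 18.4 kcal/mol, is higher than that on the substituted carbon at substituted nitrogen path, 16.8 kcal/mol. Now the size of the gap. The blind forecast of 1.2 kcal/mol for the gap by which the substituted carbon at terminal nitrogen path would lie below the other, both barriers taken in electronic energy above the separated molecules at ωB97M-V/def2-TZVP//B3LYP-D3(BJ)/def2-SVP in the gas phase, came out 2.8 kcal/mol too large.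

Here is the verdict of the calculation on your question. The substituted carbon at substituted nitrogen path is favoured over the substituted carbon at terminal nitrogen path, of the paths computed: the barrier in electronic energy above the separated molecules at ωB97M-V/def2-TZVP//B3LYP-D3(BJ)/def2-SVP in the gas phase of the substituted carbon at terminal nitrogen path lies 1.6 kcal/mol above that of the substituted carbon at substituted nitrogen path.

Let us look next at the two saddle points. At each transition state the reacting atoms form a ring of five atoms. One saddle point shows lengths of 2.18 Å for N4-C3 and 2.21 Å for N6-C9 at the transition state of the substituted carbon at terminal nitrogen path, and the other shows lengths of 2.19 Å for N4-C9 and 2.17 Å for N6-C3 at the transition state of the substituted carbon at substituted nitrogen path.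

One convention comes in here: by bond order is meant the Wiberg bond order in the IAO basis, at B3LYP-D3(BJ)/def2-SVP. How far has each new bond come? At the transition state of the substituted carbon at terminal nitrogen path, N4-C3 and N6-C9 are about equally far along, and at the transition state of the substituted carbon at substituted nitrogen path, N6-C3 and N4-C9 are about equally far along. As for the position along the path, the transition state is early in both paths. The two paths are about the same in the mean share of their change in bond order that the two forming bonds have made and the synchronicity, all at the transition state.

Now turn to the two products. The reaction energy in electronic energy between the separate, relaxed molecules of the two sides at ωB97M-V/def2-TZVP//B3LYP-D3(BJ)/def2-SVP in the gas phase on the substituted carbon at substituted nitrogen path, -77.8 kcal/mol, and that on the substituted carbon at terminal nitrogen path, -77.0 kcal/mol, are about the same.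

Finally, you can compare the pair of barriers from the level of the geometries: the barrier in electronic energy above the separated molecules at B3LYP-D3(BJ)/def2-SVP in the gas phase on the substituted carbon at substituted nitrogen path, 10.3 kcal/mol, is lower than that on the substituted carbon at terminal nitrogen path, 12.7 kcal/mol.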